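`N#Cc1cccc(-[c:5]2[n:6][n:7][n:3](-c3ccccc3)[n:2]2)c1`

Bonds to make and break, with C5-N6 and N3-N7 the two to watch, all in this reaction: `N#Cc1cccc(-[c:5]2[n:6][n:7][n:3](-c3ccccc3)[n:2]2)c1>>N#Cc1cccc([C:5]#[N+:2][N-:3]c2ccccc2)c1.[N:6]#[N:7]`. As drawn, from left to right, this step is a loss of dinitrogen from a 2,5-disubstituted tetrazole to a nitrile imine.

Notes for later, left side: one neutral molecule. Its five-membered ring holds one carbon and four nitrogens. Going round the ring, C5 is joined to N6, N6 to N7, N7 to N3, N3 to N2, and N2 back to C5. N3 carries a plain phenyl ring. C5 carries a second benzene ring, and that one has a cyano group in the meta position relative to the tetrazole. N2, N6 and N7 carry no substituent at all. The cyano group has no labels on its atoms, and none of its bonds is on the list of changes; the same goes for both benzene rings.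

Now the changes. Two ring bonds break: C5-N6 and N3-N7. Those two breaks free the N6 and N7 pair from the ring on both sides. Careful here: no bond forms between atoms that were apart in the reactant, so the word "make" in this step only applies to bonds that already exist and change their order.

Right side: two molecules, and the five-membered ring is gone. N7-N6 is now the triple bond of free dinitrogen. The other product is an open chain of C5, N2 and N3, with C5-N2 drawn as a triple bond. N2 bears a positive formal charge, and N3 bears a negative one beside its phenyl ring, while C5 bears only the cyano-substituted ring and that triple bond.

Counted from the reactant at its lowest located minimum; in this class one molecule passes through the saddle point; all at B3LYP-D3(BJ)/def2-SVP, geometries and harmonic frequencies too, as an ideal gas at 298.15 K and 1 atm. A Gibbs free energy of activation adds to the electronic barrier the changes in zero-point energy, thermal enthalpy and, times minus the temperature, entropy. This reaction's barrier: 39.6 kcal/mol in electronic energy, 34.5 kcal/mol in free energy; the correction is -5.1 kcal/mol. By itself the entropy term is -2.1 kcal/mol: on one molecule's way to the saddle point, translation and nearly all rotation stay as they were. Over 197 counted reactions of the class: a median of -4.7 kcal/mol, -5.0 kcal/mol to -4.1 kcal/mol for four in five; here it lies under that range. Taking 4.7 kcal/mol off the electronic barrier of each of these reactions gave the one in free energy to within 0.6 kcal/mol in at least four cases in five: the margin to keep. What the median correction gives here, 34.9 kcal/mol, misses the computed 34.5 kcal/mol by 0.4 kcal/mol: inside the margin; the margin is the longer of that range's two sides from the median, so a reaction beyond the end nearer the median can still lie inside it.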